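`c1cccc2c1[c:7]([c:5](o2)C(=O)c1ccccc1)[NH:8][C:1]([c:2]1[n:3]oc(-c2ccc3c(OCCO3)c2)c1)=[O:6]`

Take the rings first, and your question about turning this amide will follow from them. A benzofuran carries a benzoyl group at C5 and the amide nitrogen N8 at the neighbouring C7. The amide carbon C1 links N8 to C2 of an isoxazole, and N3 of that ring sits directly beside C2. At the far side of the isoxazole, a single bond joins it to a benzene ring fused to a dioxane.

`c1cccc2c1[c:7]([c:5](o2)C(=O)c1ccccc1)[NH:8][C:1]([c:2]1[n:3]oc(-c2ccc3c(OCCO3)c2)c1)=[O:6]`

The moving part is the bond C1-N8. What happens here is a rotation about the bond from carbon to nitrogen of an N-aryl amide. H8 sits on N8, O6 sits on C1, and these atoms and C7 are the ones to follow. Behind coordinates and energies stands OrbMol v2 (a neural network potential).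

A forecaster saw only the drawing and the motion. The forecaster took the starting form as the usual trans secondary amide and the favoured one, with H8 leaning toward the benzoyl oxygen and lying near N3, and with O6 resting against an aromatic hydrogen of the benzofuran. Turning the bond, the forecaster reasoned, broke the overlap between the nitrogen lone pair and the carbonyl. The electron-poor benzofuran already drew on that lone pair and pointed to a lower barrier, while the electron-withdrawing isoxazole pushed the other way, and losing the contact between H8 and N3 added some cost, which left the estimate a little above that of a plain anilide. The final form looked uphill, a cis amide with the benzofuran crowded beside the isoxazole and its favourable contacts weakened. At the transition state, the forecaster pictured C1-N8 losing its partial double bond and stretching to almost a single bond.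

What does the turn cost? Barriers start from the starting form, in gas-phase electronic energy. The calculation returns a barrier of 15.3 kcal/mol. The barrier belongs to one initial conformer. For the barrier the forecast came to 17.5 kcal/mol, 2.2 kcal/mol too high. The second minimum sits 5.9 kcal/mol above the first, and the final form faces a return barrier of 9.4 kcal/mol. On end minus start the forecaster named 7.0 kcal/mol, which is 1.1 kcal/mol too high. The potential approximates ωB97M-V in def2-TZVPD.

Now follow the atoms through the turn. C7 and H8 trade places: C7 is on the side of O6 in the starting form, H8 in the final form. At the top of the barrier the torsion angle O6-C1-N8-H8 comes to 115°; it is about 180° in the starting form and about 20° in the final form. The torsion angle O6-C1-N8-C7 moves from about 0° in the starting form to -111° at the top of the barrier and to about -175° in the final form. At the top of the barrier C7 and H8 straddle the carbonyl plane and lean away from O6. C1-N8 runs from 1.36 Å through 1.43 Å at the top of the barrier to 1.37 Å. On the axis at the transition state the forecaster gave 1.44 Å, which is 0.01 Å too long. C1-O6 runs from 1.21 Å through 1.20 Å at the top of the barrier to 1.21 Å. The total of the bond angles around N8 goes from 360° in the starting form to about 345° at the top of the barrier and to 358° in the final form. The contact H8···N3 runs from 2.3 Å in the starting form to 2.9 Å at the top of the barrier and to 3.8 Å in the final form. A turn about N8-C7 comes with the motion, and the tilt about N8-C7, counted from flat, reads about 30° at the top of the barrier, against about 5° in the starting form and about 35° in the final form. The group joined through C1-C2 turns as well. This is the path that the figures above describe. Only one of the two paths over the top was followed.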